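`[BH3-:9][NH3+:3].c1ccc(/[CH:6]=[N:7]/c2ncco2)cc1>>[BH2:9][NH2:3].c1ccc([CH2:6][NH:7]c2ncco2)cc1`

`[BH3-:9][NH3+:3].COC/[N:7]=[CH:6]/c1ccccc1>>[BH2:9][NH2:3].COC[NH:7][CH2:6]c1ccccc1`

As drawn, from left to right, either reaction is a transfer of two hydrogens from an amine borane to an imine.

The oxazol-2-yl member and the methoxymethyl member share the same amine borane, ammonia borane. It is drawn with a formal negative charge on boron B9 and a formal positive charge on nitrogen N3. H3 is one of the three hydrogens on N3, and H9 is one of the three hydrogens on B9. The partner in each reaction is an imine of benzaldehyde: C6 carries a phenyl ring and one hydrogen, and it is double-bonded to N7.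

The bond changes as drawn are the same in both reactions. Two bonds form, H3-N7 and H9-C6, and two break, H3-N3 and B9-H9. C6-N7 drops to a single bond.

The one group that is changed stands on N7, an atom that takes on a new bond. In the oxazol-2-yl member, N7 is attached to a five-membered ring of three carbons, one nitrogen and one oxygen, through the ring carbon between the ring oxygen and the ring nitrogen. In the methoxymethyl member, N7 is attached to an open chain: a methylene carbon, then an oxygen, then a methyl group.

Each reaction gives aminoborane, with two hydrogens left on B9 and two on N3. The other product is a secondary amine: N7 now bears the former H3, a benzyl group and the changed group.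

The zero of both barriers is the separated molecules; all barriers here are electronic energies in the gas phase; the energies at both levels rest on the geometries optimised at B3LYP-D3(BJ)/def2-SVP; no lower barrier is named where the two lie within 1.0 kcal/mol.

The barriers at B3LYP-D3(BJ)/def2-SVP are 3.3 kcal/mol for the oxazol-2-yl member and 5.9 kcal/mol for the methoxymethyl member, a gap of 2.6 kcal/mol with the oxazol-2-yl member as the lower.

At ωB97M-V/def2-TZVP the calculation gives 8.6 kcal/mol for the oxazol-2-yl member and 13.1 kcal/mol for the methoxymethyl member: the oxazol-2-yl member has the lower one, by 4.5 kcal/mol.

From B3LYP-D3(BJ)/def2-SVP to ωB97M-V/def2-TZVP the oxazol-2-yl member's barrier moves by +5.3 kcal/mol and the methoxymethyl member's by +7.2 kcal/mol: the gap (the methoxymethyl member's barrier less the oxazol-2-yl member's) goes from +2.6 kcal/mol to +4.5 kcal/mol and so moves by 1.9 kcal/mol.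

Among 77 counted pairs that 79 reactions of the class form, the same change of level moves a barrier by 7.5 kcal/mol in the median and a pair's gap by 0.5 kcal/mol, sizes without sign; eight of ten gaps move by 1.2 kcal/mol or less; 45 of the pairs have a gap that is called at B3LYP-D3(BJ)/def2-SVP: at ωB97M-V/def2-TZVP the order is kept in 35 of these, turned round in none and too close to call in 10; the count holds this pair too.

When a further pair of the class is taken up, the estimate of the gap at ωB97M-V/def2-TZVP is the gap at B3LYP-D3(BJ)/def2-SVP, to within 1.2 kcal/mol in eight cases of ten; a single barrier is another matter: its median move, 7.5 kcal/mol, is at least twice the gap's, 0.5 kcal/mol; these numbers leave aside how near either level comes to the truth.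

Worked on this pair: a move of 1.9 kcal/mol, beyond the 1.2 kcal/mol that eight of ten keep; the oxazol-2-yl member has the lower barrier at B3LYP-D3(BJ)/def2-SVP and at ωB97M-V/def2-TZVP alike: the order holds.

How often such an estimate holds was counted on some computed cases of the class; for further cases it may hold less often.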